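How far along its path does the saddle point of `C[N-:8][N+:5]#[C:4]C(F)(F)F.C[C:2](c1ncco1)=[O:7]>>C[N:8]1[N:5]=[C:4](C(F)(F)F)[O:7][C@@:2]1(C)c1ncco1` lie, and does this step go with the others of its kind?

Start with the bonds that have to be made and broken. Two bonds form: C4-O7 and N8-C2. O7-C2, the double bond of the carbonyl group, drops to a single bond. C4-N5 is drawn as a triple bond on the left and as a double bond on the right. N8-N5 is drawn as a single bond on both sides, so the drawing shows no change there.

Now look at the two molecules. The first is `C[N-:8][N+:5]#[C:4]C(F)(F)F`, a chain of three reacting atoms, N8, N5 and C4. The second is `C[C:2](=[O:7])c1ncco1`, which brings the carbonyl group made of C2 and O7.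

As drawn, from left to right, this step is a 1,3-dipolar cycloaddition of a nitrile imine to a carbonyl group.

Next, see what each reacting atom carries. In the first molecule, N8 bears a methyl group and the formal negative charge. N5 bears the formal positive charge and is bonded to N8 and C4 alone. C4 bears a trifluoromethyl group. In the second molecule, C2 bears a methyl group and an oxazole ring. That ring is attached through its carbon atom between the ring nitrogen and the ring oxygen. O7 is bonded to C2 alone.

Then follow the atoms into the product, `C[N:8]1[N:5]=[C:4](C(F)(F)F)[O:7][C@@:2]1(C)c1ncco1`. O7 now links C2 to C4, and N8 is bonded to both N5 and C2. The methyl group stays on N8, and the trifluoromethyl group stays on C4. C2 keeps its methyl group and its oxazole ring, and with O7 and N8 it now has four different neighbours. The product is drawn with one configuration at that carbon.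

On the way there, at the saddle point, the reacting atoms form a ring of five atoms. Two forming bonds are the ones to watch along the path, C4-O7 and N8-C2.

Energies are electronic, at B3LYP-D3(BJ)/def2-SVP in the gas phase, counted from the complex of the two partners; how far a bond has come means the share made of its change in Wiberg bond order between the path's two ends. 12.6 kcal/mol up to the saddle point, -40.1 kcal/mol from end to end of the path. The saddle point has C4-O7 at 1.96 Å (bond order 0.31) and N8-C2 at 2.31 Å (bond order 0.22). There the two forming bonds have come 26% of their way on the mean; in its class, 54 steps computed alike, the median is 26% and eight of ten lie between 25% and 29%: this step lies at that median. Of these steps the half with a reaction energy of -42.9 kcal/mol or under has its saddle points at a median of 26%, the other half at 27%: within a point of each other: in this class the two halves do not part; this step is of the less downhill half. Its class beside two others computed alike, in the order of their median reaction energies; each gives that median and the median of how far the bonds have come at the saddle points: this step's class, 54 steps: -42.9 kcal/mol, 26%; a hetero-Diels-Alder reaction of a heterodiene with an alkene, 153 steps: -28.7 kcal/mol, 36%; a 1,3-dipolar cycloaddition of a diazo compound to a nitrile, 53 steps: -10.0 kcal/mol, 33%. In this step's class the bonds have come within 3 points of the class's median in eight of ten or more of the steps: so much to allow for on a next step of the class. With the geometries unchanged, a better level, ωB97M-V/def2-TZVP, gives this step a reaction energy of -50.2 kcal/mol. At ωB97M-V/def2-TZVP the median reaction energy for this step's class would be about -51 kcal/mol in place of -42.9 kcal/mol.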